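What could the forecaster see, and what was hidden from it? It had the two drawn molecules, the list of bonds that change, and the kind of answer wanted. It had no energy, no distance and no bond order. The reaction on the page is `CC(=O)[CH:5]=[N+:6]=[N-:7].CC(=O)[C:2](C)=[CH2:8]>>CC(=O)[C@@H:5]1[N:6]=[N:7][CH2:8][C@:2]1(C)C(C)=O`. To keep the names straight, partner A is `CC(=O)[CH:5]=[N+:6]=[N-:7]`, which bears C5, N6 and N7, and partner B is `[CH2:8]=[C:2](C)C(C)=O`, which bears C2 and C8. As drawn, C5-C2 forms and N7-C8 forms, so a ring of five atoms closes. In the product C2 carries a methyl group and an acetyl group, and C5 carries the other acetyl group.

How would one get from that to a barrier? The forecaster reasoned that the acetyl group on C5 pulls electron density away from the diazo carbon. It reasoned that the acetyl group on C2 leaves C8, not C2, as the electron-poor end of the alkene. The forecaster concluded that C5 should by nature pair with C8, and that the pairing asked about would be the reverse one. It also expected a cost from joining two substituted carbons with two acetyl groups close by. The forecaster thought that the freedom of motion given up on the way from the complex would add to the barrier. All this should, in the forecaster's view, put the barrier above that of an ordinary addition of this type.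

What of the geometry? The forecaster expected N7-C8 to be the more advanced bond, since C8 was thought to be open and the more electrophilic end. It expected C5-C2 to stay the longer of the two. The forecaster judged that a costly barrier with a ring not yet closed should mean a central transition state.

Now to what has to be known. Which distances separate the reacting atoms at the saddle point? The optimised structure has C5-C2 measuring 2.31 Å at the transition state. On that carbon-carbon contact, the forecast of 2.45 Å for C5-C2 is 0.14 Å longer than the calculated value and counts as a hit. The other closing contact appears with N7-C8 measuring 2.03 Å. The forecast of 2.15 Å for N7-C8 is 0.12 Å longer than the calculated value and counts as a hit.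

Distances alone do not say how much bonding is there, and for that a definition is needed: the bond orders are of Wiberg's kind, in the IAO basis and the charges are IAO charges, at B3LYP-D3(BJ)/def2-SVP. Counted that way, the bond order of N7-C8 at the transition state, 0.45, is larger than that of C5-C2, 0.32. Set against the whole change of each bond, C5-C2 has made 34% of its change in bond order at the transition state, and N7-C8 has made 44% of its change in bond order. For the pair as one figure, the two forming bonds have made 39% of their change in bond order on average. Where on the path does the saddle point then lie? The blind forecast that the transition state would be central does not hold: this is an early transition state.

What does reaching this geometry cost each molecule? An energy needs its convention stated: what follows is free energy (harmonic, 1 atm) at B3LYP-D3(BJ)/def2-TZVP on geometries from B3LYP-D3(BJ)/def2-SVP in the gas phase wherever nothing else is named, with each barrier counted from the complex of the two partners. Splitting the electronic barrier into its parts, the 25.4 kcal/mol of electronic energy to distort partner A, the 11.6 kcal/mol of electronic energy to distort partner B and the electronic interaction energy of -24.8 kcal/mol between them add up to the barrier of 12.2 kcal/mol in electronic energy above the separated molecules at B3LYP-D3(BJ)/def2-SVP in the gas phase.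

How high, finally, is the climb in the quantity that was asked for? The calculation arrives at a 26.1 kcal/mol barrier in free energy (harmonic, 1 atm) above the complex of the two partners at B3LYP-D3(BJ)/def2-TZVP//B3LYP-D3(BJ)/def2-SVP in the gas phase. Against this figure, the blind forecast of 28.0 kcal/mol for the barrier in free energy (harmonic, 1 atm) above the complex of the two partners at B3LYP-D3(BJ)/def2-TZVP//B3LYP-D3(BJ)/def2-SVP in the gas phase lies 1.9 kcal/mol over the calculated value and counts as a hit.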